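Which number is "the barrier" of this step, when several can be quoted for one saddle point?

Start with the bonds in `c1ccc([C:6]2=[CH:7][C@@H:4]3O[C@H:9]2[CH:5]=[CH:8]3)nc1>>[CH:8]#[CH:5].c1ccc(-[c:6]2[cH:9]o[cH:4][cH:7]2)nc1`. Two bonds break, C9-C5 and C4-C8. Those two tie the bridge made of C5 and C8 to the rest of the skeleton. C8-C5, drawn as a double bond, gains triple-bond character as that bridge leaves as the small product. In the ring that remains, C9-C6 rises to a double bond, C7-C4 rises to a double bond, and C6-C7 drops to a single bond. That ring holds the oxygen, C4, C7, C6 and C9, and the pyridine ring on C6 simply comes along.

The step drawn here, read from left to right, is a retro-Diels-Alder loss of an alkyne from a 7-oxanorbornadiene to a furan.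

Now the open questions. How high is the saddle point on this route? How far does that height move from one kind of energy to the next? And where does the step end, relative to its start?

All the barriers below belong to one and the same saddle point: each is correct once its kind of energy is named. For everything that comes, energies are given in electronic energy at ωB97M-V/def2-TZVP//B3LYP-D3(BJ)/def2-SVP in the gas phase, unless something else is named, and a barrier is counted from the reactant at its lowest located minimum.

The bare electronic energy is where we start, and here the saddle point stands at a barrier of 41.5 kcal/mol in electronic energy above the reactant at its lowest located minimum at ωB97M-V/def2-TZVP//B3LYP-D3(BJ)/def2-SVP in the gas phase. Zero-point energy is the next term to bring in, and the same saddle point then carries a barrier of 38.3 kcal/mol in electronic energy with zero-point energy above the reactant at its lowest located minimum at ωB97M-V/def2-TZVP//B3LYP-D3(BJ)/def2-SVP in the gas phase. Going on to enthalpy, the step shows a barrier of 38.9 kcal/mol in enthalpy above the reactant at its lowest located minimum at ωB97M-V/def2-TZVP//B3LYP-D3(BJ)/def2-SVP in the gas phase.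

The free energy of activation is the gap in Gibbs free energy between the saddle point and the reactant, the quantity that rate theory puts in the exponent.

The harmonic treatment gives a barrier of 37.7 kcal/mol in free energy (harmonic, 1 atm) above the reactant at its lowest located minimum at ωB97M-V/def2-TZVP//B3LYP-D3(BJ)/def2-SVP in the gas phase. Low vibrational modes can be handled in a different way, and that version comes to a barrier of 37.8 kcal/mol in free energy (low modes after Grimme, 1 atm) above the reactant at its lowest located minimum at ωB97M-V/def2-TZVP//B3LYP-D3(BJ)/def2-SVP in the gas phase. The standard state is the remaining choice on this list. Changing it in the harmonic treatment gives a barrier of 37.7 kcal/mol in free energy (harmonic, 1 M) above the reactant at its lowest located minimum at ωB97M-V/def2-TZVP//B3LYP-D3(BJ)/def2-SVP in the gas phase. The same change with the Grimme treatment gives a barrier of 37.8 kcal/mol in free energy (low modes after Grimme, 1 M) above the reactant at its lowest located minimum at ωB97M-V/def2-TZVP//B3LYP-D3(BJ)/def2-SVP in the gas phase.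

Then where does the step lead? The step shows a 12.4 kcal/mol reaction energy in electronic energy between the minima at the two ends of the path at ωB97M-V/def2-TZVP//B3LYP-D3(BJ)/def2-SVP in the gas phase. The same path shows an 8.6 kcal/mol reaction energy in electronic energy between the minima at the two ends of the path at B3LYP-D3(BJ)/def2-SVP in the gas phase.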